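In `C[C@]1([N+](=O)[O-])C[C@:2]2(C)[N:1]=[N:4][C@H:8]1[N:7]=[N:9]2>>C[C@]1([N+](=O)[O-])C[C:2](C)=[N:1][N:4]=[CH:8]1.[N:7]#[N:9]`, which bonds have to be made and broken, and how far does the barrier depend on the kind of calculation?

Two bonds have to break, C2-N9 and N7-C8, and no two atoms that start apart become bonded. The step drawn here, read from left to right, is a retro-Diels-Alder loss of dinitrogen from the bicyclic adduct of an azine and an alkene. Let us read the reactant from its drawing. It is a bicyclic molecule with two bridgehead carbons, C2 and C8, joined by three bridges of two atoms each. C2 carries a methyl group and C8 a hydrogen. One bridge is the nitrogen pair N1 and N4, with N1 on C2 and N4 on C8, and a second is the nitrogen pair N9 and N7, with N9 on C2 and N7 on C8. The third bridge is a methylene on C2 and a quaternary carbon on C8, and that quaternary carbon bears a methyl group and a nitro group. N9-N7 leaves as dinitrogen, a triple bond between those two atoms. The other product is a six-membered ring: C2-N1 rises to a double bond, C8-N4 rises to a double bond, and N4-N1 drops to a single bond.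

The geometries come from B3LYP-D3(BJ)/def2-SVP; the barriers, electronic energies in the gas phase, count from the reactant at its lowest located minimum. 10.0 kcal/mol at M06-2X/def2-TZVP, 11.4 kcal/mol at ωB97M-V/def2-TZVP: this step's barrier moves by +1.4 kcal/mol between the two. The 376 steps of its class computed alike show +1.3 kcal/mol in the median for that change, eight of ten between +1.2 kcal/mol and +1.5 kcal/mol: this step lies inside that span. For a next step computed alike expect the barrier at ωB97M-V/def2-TZVP within 0.2 kcal/mol of its barrier at M06-2X/def2-TZVP plus the class's median: of the steps counted, eight of ten or more bear that out. Left as it stands, this step's 10.0 kcal/mol at M06-2X/def2-TZVP lies 1.4 kcal/mol from its barrier at ωB97M-V/def2-TZVP; adding the median gives 11.3 kcal/mol and leaves 0.1 kcal/mol: within the allowance. This step is one of the 376 steps counted.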